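Which bonds have to be made and broken in `C[NH:7][CH2:6][CH:1]=[C:5]=[O:2]>>C[NH:7][C:5](=[O:2])[CH:1]=[CH2:6]`? N7-C5 has to form and C6-N7 has to break, and both belong to one molecule. By its class are meant the steps of two public data sets, computed anew, that share its pattern of bonds formed, broken and changed in order between the same elements.

What is the reactant? It is a neutral ketene with an amine in its side chain. C5 is the central carbon of the chain C1, C5, O2, double-bonded to C1 on one side and to O2 on the other, and it bears no hydrogen. C1 carries one hydrogen and the methylene carbon C6. C6 carries two hydrogens and the nitrogen N7. N7 is a secondary amine nitrogen, with one hydrogen and a methyl group beside its bond to C6.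

How are the two ends of the new bond linked as drawn? N7 is joined to C6, C6 to C1 and C1 to C5, which places two carbon atoms between the nitrogen and C5. The step is an isomerisation: one reactant gives one product, with the same atoms on both sides, and N7 shifts from C6 to C5.

What happens in the carbon chain? C1-C5 drops to a single bond and C6-C1 rises to a double bond. The hydrogens stay where they are drawn, and N7 keeps its hydrogen and its methyl group.

What shape do the reacting atoms take at the saddle point? Four of the five labelled atoms form a ring there, and C5-O2, a bond that changes only in its computed order, lies outside it.

What is new in the product? It is the methyl amide of acrylic acid: C5 now bears O2, N7 and C1, and C6 is a methylene end doubly bonded to C1.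

Barriers from the minimum at the reactant end of the path, in electronic energy, in the gas phase, on geometries optimised at B3LYP-D3(BJ)/def2-SVP.

This step's barrier is 35.4 kcal/mol at B3LYP/def2-SVP and 35.0 kcal/mol at B3LYP-D3(BJ)/def2-SVP: it moves by -0.4 kcal/mol. Its class, 181 steps computed alike, has a median of -0.4 kcal/mol for that change, with eight of ten from -1.1 kcal/mol to +0.1 kcal/mol: this step lies inside that span. A small median move, -0.4 kcal/mol: what counts on a next step of this class computed alike is the allowance, 0.7 kcal/mol around the barrier at B3LYP/def2-SVP with the median added: it held in eight of ten or more of these steps. For this step too the sum came within the allowance: 35.0 kcal/mol, 0.0 kcal/mol from its barrier at B3LYP-D3(BJ)/def2-SVP; without the median added the miss is 0.4 kcal/mol; this step is one of the 181 steps counted.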